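`CC[C:6]#[N+:9][N-:7]c1ccccc1.CO[C:5]#[CH:1]>>CC[c:6]1[n:9][n:7](-c2ccccc2)[c:5](OC)[cH:1]1`

`CC[C:6]#[N+:9][N-:7]c1ccccc1.CS[C:5]#[CH:1]>>CC[c:6]1[n:9][n:7](-c2ccccc2)[c:5](SC)[cH:1]1`

The pair shown is made of two reactions of a single class: from left to right as drawn, a 1,3-dipolar cycloaddition of a nitrile imine to an alkyne each time.

Both the methoxy member and the methylthio member start from one nitrile imine, drawn with a formal positive charge on N9 and a formal negative charge on N7. Its three-atom chain runs C6, N9, N7, with a triple bond between C6 and N9; an ethyl group stands on C6 and a phenyl group on N7. The second molecule on each left-hand side is an alkyne with a triple bond between C5 and C1: C1 carries hydrogen, and C5 carries the group that varies. The right-hand side of each reaction is a single molecule built around a five-membered ring of three carbon atoms and two nitrogen atoms. That ring holds two bonds absent from the left-hand side: C6-C1 and N7-C5 are new bonds. The triple bonds C6-N9 and C1-C5 are gone, with each of these atom pairs still joined as ring neighbours, and the right-hand side is drawn without the formal charges on N9 and N7. From one member to the other, one group is changed: the methoxy member has a methoxy group, attached through oxygen, and the methylthio member a methylthio group, attached through sulfur. On the left-hand side this group sits directly on the alkyne carbon C5, an atom whose bonds change. On the right-hand side it sits on C5 as well, the ring carbon bonded to N7.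

A difference of 1.0 kcal/mol or less is too close to call; above that, the lower reaction energy is the more negative or less positive one; only the level changes; the reaction energies stay electronic and in the gas phase; either member's reaction energy is a difference between the separate, relaxed molecules of the two sides: right-hand side less left-hand side; structures are not part of the comparison: reactants and products are those optimised at B3LYP-D3(BJ)/def2-SVP for both levels.

For the reaction energy at B3LYP-D3(BJ)/def2-SVP the calculation returns -113.4 kcal/mol for the methoxy member and -105.2 kcal/mol for the methylthio member; the two differ by 8.2 kcal/mol, with the methoxy member the lower.

At ωB97M-V/def2-TZVP the reaction energy of the methoxy member is -116.1 kcal/mol and that of the methylthio member -107.1 kcal/mol, so that the methoxy member lies 9.0 kcal/mol lower.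

The difference, the methylthio member's reaction energy less the methoxy member's, is what a formal exchange would cost or give: the methylthio member's reaction forwards together with the methoxy member's backwards.

Between B3LYP-D3(BJ)/def2-SVP and ωB97M-V/def2-TZVP the shifts in reaction energy are -2.7 kcal/mol for the methoxy member, -1.9 kcal/mol for the methylthio member; with its sign, the difference is +8.2 kcal/mol before and +9.0 kcal/mol after the change, 0.8 kcal/mol apart.

From 136 reactions of this class 114 pairs were formed and counted: signs aside, the median is 2.5 kcal/mol for a reaction energy's shift and 0.4 kcal/mol for a difference's change, and 1.1 kcal/mol bounds the change in eight pairs out of ten; ranking is possible at B3LYP-D3(BJ)/def2-SVP for 87 pairs: at ωB97M-V/def2-TZVP the ranking comes out the same in 83, opposite in none, too close to call in 4; this pair is part of that count.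

On a further pair from this class, take the difference at ωB97M-V/def2-TZVP to be its value at B3LYP-D3(BJ)/def2-SVP: within 1.1 kcal/mol of that value eight times out of ten; of the 87 ranked pairs the ranking survives in 83; the 0.4 kcal/mol of a difference compares with 2.5 kcal/mol for a reaction energy on its own: at least double; whether either level is right in itself, these counts do not say.

Carried over unchanged, this pair's difference would be off by 0.8 kcal/mol, within the 1.1 kcal/mol allowed; and the methoxy member keeps the lower reaction energy from B3LYP-D3(BJ)/def2-SVP to ωB97M-V/def2-TZVP.

How often such an estimate holds was counted on some computed cases of the class; for further cases it may hold less often.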